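On seeing `C=[C:8](O)[CH2:2][C@:5](C)(N)[OH:9]`, the forecaster thought of a shift of the hydroxyl oxygen O9 from one carbon to another, coupled to a cleavage of the carbon chain. What the drawn structures require can be read off directly. In the labelled reaction `C=[C:8](O)[CH2:2][C@:5](C)(N)[OH:9]>>C[C:5](N)=[CH2:2].C=[C:8](O)[OH:9]`, O9 is bonded to C5, which also carries a methyl group and an amino group. C5 is joined through the methylene C2 to C8, and C8 bears a hydroxyl group and a terminal methylene. On the product side the molecule has become two: `[CH2:2]=[C:5](C)N` and `C=[C:8](O)[OH:9]`. The bond C8-O9 forms. The bond C2-C8 breaks, and C5-O9 breaks as well. C5-C2 rises to a double bond. The atoms O9, C5, C2 and C8 make up the ring of four atoms through which all this passes.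

The forecaster reasoned that a ring this small gives poor overlap between the forming and the breaking bonds. Shifts of this kind would therefore be costly unless polar substituents help. The forecaster argued that here they do help. It reasoned that the nitrogen lone pair on C5 could support positive character there as O9 departs. It thought that C8 could accept the incoming oxygen readily, since that carbon would end up carrying two oxygens. The forecaster pictured negative character building on C2 as its bond to C8 lengthens, and it reasoned that this character would be relieved by the new double bond to C5. The barrier was expected to come down from that of an unassisted shift, though the forecaster judged that the cleavage of two single bonds in one event would still have its price. For the geometry, the forecaster expected both distances from O9 to carbon to be long and alike, with the forming contact the somewhat longer of the pair. The forecaster assumed that breaking and forming would be in balance and that the energies of the two ends would lie close. The transition state should then sit near the middle of the path.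

The discussion now turns to the optimised saddle point, which is characterised by a single imaginary frequency of 614i cm-1. For the oxygen's old bond, the reference is C5-O9 at 1.43 Å at the reactant end of the path. The saddle point has C5-O9 at 2.02 Å at the transition state. On this distance, the forecast of 1.95 Å for C5-O9 came out 0.07 Å too short, which counts as a hit. The oxygen's new bond ends as C8-O9 at 1.34 Å at the product end of the path. In the computed structure one finds C8-O9 at 1.64 Å at the transition state. The forecast of 2.05 Å for C8-O9 came out 0.41 Å too long. The carbon-carbon bond that has to be given up starts as C2-C8 at 1.50 Å at the reactant end of the path, and the saddle point shows C2-C8 at 1.58 Å at the transition state.

How far has each bond come in electronic terms? A convention is needed for that: the charges are IAO charges and the bond orders are of Wiberg's kind, in the IAO basis, at B3LYP-D3(BJ)/def2-SVP. By this measure, C5-O9 has covered 66% of the way to its product bond order at the transition state, and C8-O9 has covered 55% of the way to its product bond order. For the third bond, C2-C8 has covered 13% of the way to its product bond order. The direct comparison is available too: the bond order of C5-O9 at the transition state, 0.31, is smaller than that of C2-C8, 0.88. As to the sequence, along the path C8-O9 changes before C2-C8, and along the path C2-C8 lags behind C5-O9. The overall form is stated by the calculation: the path runs in two stages through a single transition state, with no minimum between them. The motion at the saddle point is divided among the bonds as follows: of the stretching of the three forming and breaking bonds in the imaginary mode, C8-O9 makes up 66%, and of the stretching of the three forming and breaking bonds in the imaginary mode, C2-C8 makes up 3%. Averaged over the bonds, the three forming and breaking bonds have made 45% of their change in bond order on average at the transition state. Regarding the place of the saddle point along the path, the blind forecast that the transition state would be central holds: the transition state is central.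

There remain the energies, for which a convention applies: barriers are counted from the minimum at the reactant end of the path; unless something else is named they are given in electronic energy, in the gas phase, at ωB97M-V/def2-TZVP//B3LYP-D3(BJ)/def2-SVP. The two ends of the path are separated by a reaction energy of 13.6 kcal/mol in electronic energy between the minima at the two ends of the path at ωB97M-V/def2-TZVP//B3LYP-D3(BJ)/def2-SVP in the gas phase. At this level, the two ends lie further apart in energy than the forecaster assumed. The climb to the four-membered saddle point comes out as a 72.9 kcal/mol barrier in electronic energy above the minimum at the reactant end of the path at ωB97M-V/def2-TZVP//B3LYP-D3(BJ)/def2-SVP in the gas phase. Against this value, the blind forecast of 36.0 kcal/mol for the barrier in electronic energy above the minimum at the reactant end of the path at ωB97M-V/def2-TZVP//B3LYP-D3(BJ)/def2-SVP in the gas phase came out 36.9 kcal/mol too low.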